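Note to self: start from what sits on the reacting atoms in `[CH2:2]=[S+:7][O-:4].C=CC(=O)[CH:8]=[CH2:1]>>C=CC(=O)[C@H:8]1[O:4][S:7][CH2:2][CH2:1]1`.

The step drawn here, read from left to right, is a 1,3-dipolar cycloaddition of a sulfine (a thiocarbonyl oxide) to an alkene.

The sulfine `[CH2:2]=[S+:7][O-:4]` is a chain of three atoms. C2 is a bare methylene end, doubly bonded to S7, and S7 carries O4 through a single bond. Formal charges as drawn: plus on S7, minus on O4. Neither S7 nor O4 bears a substituent.

The alkene partner `C=CC(=O)[CH:8]=[CH2:1]` is divinyl ketone. In its reacting vinyl group, C1 is the methylene end with two hydrogens, and C8 is the inner carbon with one hydrogen. C8 is bonded directly to the carbonyl carbon, which makes the carbonyl group the one substituent on this alkene. The carbonyl carbon also holds a second vinyl group, drawn the same on both sides of the arrow.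

Two bonds form: C2-C1 joins the two methylene ends, and O4-C8 joins the sulfine oxygen to the inner vinyl carbon. C2-S7 drops to a single bond, and C1-C8 drops to a single bond. S7-O4 is drawn single on both sides.

The product is `C=CC(=O)[C@H:8]1[O:4][S:7][CH2:2][CH2:1]1`. New in it is a five-membered ring holding one oxygen, one sulfur and three carbons, and the formal charges are gone. C8 is now a stereocentre, bearing hydrogen, O4, C1 and the carbonyl carbon with its vinyl group.

In the calculation, the reacting atoms at the saddle point form a ring of five atoms, and the shape is exo, with the carbonyl group s-cis to the reacting C1-C8 double bond.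

Both barriers are electronic energies in the gas phase, counted from the separated molecules, on geometries from B3LYP-D3(BJ)/def2-SVP. The barrier of this step: 2.9 kcal/mol at B3LYP-D3(BJ)/def2-SVP; 14.4 kcal/mol at ωB97M-V/def2-TZVP; the move, +11.5 kcal/mol. Over 423 steps of the class, computed alike, that change has a median of +11.7 kcal/mol; its middle eight tenths run from +10.7 kcal/mol to +12.6 kcal/mol: this step lies inside that span. Add the class's median to a barrier at B3LYP-D3(BJ)/def2-SVP: in eight of ten or more of these steps the sum lay within 1.0 kcal/mol of the barrier at ωB97M-V/def2-TZVP; on a next step of the class allow for as much. Held against this step: the sum, 14.6 kcal/mol, lies 0.2 kcal/mol from the barrier at ωB97M-V/def2-TZVP, 14.4 kcal/mol: inside the allowance.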